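Two drawn bonds are at stake in `C/[N:4]=[CH:1]/[O:8][C:9](=O)C1CC1>>C[N:4]([CH:1]=[O:8])[C:9](=O)C1CC1`: N4-C9 forms and O8-C9 breaks. The carbonyl carbon C9, which carries the three-membered ring, thus passes from O8 to N4. In the same step, C1-N4 drops to a single bond and C1-O8 rises to a double bond. C9 keeps its own carbonyl oxygen and its ring, and the methyl group stays on N4. The step drawn here, read from left to right, is a Mumm rearrangement.

Four questions stand open. How high is the barrier to this passage of C9 from oxygen to nitrogen? Does its height depend on the kind of energy quoted? From which point on the reactant side does the count begin? Where does the path end relative to its start?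

One and the same saddle point can be quoted as several correct numbers, and a convention has to come first: the level is ωB97M-V/def2-TZVP//B3LYP-D3(BJ)/def2-SVP in the gas phase and the energies are given in electronic energy, unless something else is named; a barrier is counted from the reactant at its lowest located minimum. The calculation assigns the saddle point a 22.8 kcal/mol barrier in electronic energy above the reactant at its lowest located minimum at ωB97M-V/def2-TZVP//B3LYP-D3(BJ)/def2-SVP in the gas phase. With zero-point energy included, the same saddle point carries a 22.0 kcal/mol barrier in electronic energy with zero-point energy above the reactant at its lowest located minimum at ωB97M-V/def2-TZVP//B3LYP-D3(BJ)/def2-SVP in the gas phase. The next kind of energy is enthalpy, which gives a 21.7 kcal/mol barrier in enthalpy above the reactant at its lowest located minimum at ωB97M-V/def2-TZVP//B3LYP-D3(BJ)/def2-SVP in the gas phase.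

The free energy of activation is the difference in Gibbs free energy between the transition state and the reactant, the quantity that enters the rate constant of transition state theory. The harmonic treatment of all modes yields a 22.8 kcal/mol barrier in free energy (harmonic, 1 atm) above the reactant at its lowest located minimum at ωB97M-V/def2-TZVP//B3LYP-D3(BJ)/def2-SVP in the gas phase. Handling the low modes after Grimme brings a 22.5 kcal/mol barrier in free energy (low modes after Grimme, 1 atm) above the reactant at its lowest located minimum at ωB97M-V/def2-TZVP//B3LYP-D3(BJ)/def2-SVP in the gas phase. The standard state is the remaining choice: the harmonic treatment then yields a 22.8 kcal/mol barrier in free energy (harmonic, 1 M) above the reactant at its lowest located minimum at ωB97M-V/def2-TZVP//B3LYP-D3(BJ)/def2-SVP in the gas phase, and the treatment after Grimme yields a 22.5 kcal/mol barrier in free energy (low modes after Grimme, 1 M) above the reactant at its lowest located minimum at ωB97M-V/def2-TZVP//B3LYP-D3(BJ)/def2-SVP in the gas phase.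

All of these numbers are counted from the reactant at its lowest located minimum. The left side of the drawing holds one molecule, `C/N=C/OC(=O)C1CC1`, and no partner enters the count. A second starting point on the reactant side brings a 21.8 kcal/mol barrier in electronic energy above the minimum at the reactant end of the path at ωB97M-V/def2-TZVP//B3LYP-D3(BJ)/def2-SVP in the gas phase.

The path leads to `C[N:4]([CH:1]=[O:8])[C:9](=O)C1CC1`, where N4 bears the methyl group, C9 and C1, and C1 carries O8 as its carbonyl oxygen. The step has a -18.5 kcal/mol reaction energy in electronic energy between the minima at the two ends of the path at ωB97M-V/def2-TZVP//B3LYP-D3(BJ)/def2-SVP in the gas phase. The same step shows a -21.6 kcal/mol reaction energy in electronic energy between the minima at the two ends of the path at B3LYP-D3(BJ)/def2-SVP in the gas phase.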